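Let us put the two molecules on the board and name them: partner A is `[CH2:4]=[N+:5]([O-:1])CC(=O)OC`, which bears O1, C4 and N5, and partner B is `[CH:3]#[C:9]COC`, which bears C3 and C9. We start with the frontier orbitals. The calculation places the HOMO of partner A at -6.1 eV at B3LYP-D3(BJ)/def2-SVP and the LUMO of partner A at -0.7 eV at B3LYP-D3(BJ)/def2-SVP. Beside them we write the HOMO of partner B at -7.4 eV at B3LYP-D3(BJ)/def2-SVP and the LUMO of partner B at 0.6 eV at B3LYP-D3(BJ)/def2-SVP. Which partner gives electrons to which? As for the two pairings, the gap from the HOMO of partner A to the LUMO of partner B at B3LYP-D3(BJ)/def2-SVP, 6.6 eV, and the gap from the HOMO of partner B to the LUMO of partner A at B3LYP-D3(BJ)/def2-SVP, 6.7 eV, are about the same. We return to that question at the saddle point.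

Now the bonds, read off the drawings. In partner A the atoms O1, N5 and C4 stand in a row, with a formal negative charge on O1 and a formal positive charge on N5. N5 also carries a methylene group that leads to a methyl ester. In partner B, C3 is the terminal carbon of the alkyne, and C9 carries a methoxymethyl group. C4-C9 forms and O1-C3 forms, so a ring closes. C4-N5 drops to a single bond, and C9-C3 drops to a double bond.

How close have the ends come at the saddle point? The optimised structure has C4-C9 at 2.24 Å and O1-C3 at 2.11 Å at the transition state. For reference, we note a C4-C9 distance of 1.52 Å at the product end of the path and an O1-C3 distance of 1.37 Å.

How far has each new bond come? A word on the yardstick: the bond orders are of Wiberg's kind, in the IAO basis and the charges are IAO charges, at B3LYP-D3(BJ)/def2-SVP. By that yardstick, at the transition state, C4-C9 and O1-C3 are about equally far along. We also note that the two forming bonds have made 31% of their change in bond order on average at the transition state, and the saddle point is early.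

Back to the electrons: partner A has given up 0.04 e of charge at the transition state.

Does the path pause anywhere between the two ends? In the calculation, the path has a single stage.

How high is the climb? Our convention: unless something else is named, an energy here is an electronic energy at ωB97X-D/def2-TZVP on geometries from B3LYP-D3(BJ)/def2-SVP in the gas phase, and a barrier is counted from the complex of the two partners. The computed step has a barrier in electronic energy above the complex of the two partners at ωB97X-D/def2-TZVP//B3LYP-D3(BJ)/def2-SVP in the gas phase that comes to 18.8 kcal/mol. Where does it end? At the ring we find a reaction energy in electronic energy between the minima at the two ends of the path at ωB97X-D/def2-TZVP//B3LYP-D3(BJ)/def2-SVP in the gas phase that comes to -44.0 kcal/mol.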